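`C/[CH:1]=[CH:9]/[CH:4]=[CH2:7].N#CCOC(=O)[CH:5]=[CH2:3]>>C[C@@H:1]1[CH:9]=[CH:4][CH2:7][CH2:3][C@@H:5]1C(=O)OCC#N`

`F/[CH:1]=[CH:9]/[CH:4]=[CH2:7].N#CCOC(=O)[CH:5]=[CH2:3]>>N#CCOC(=O)[C@@H:5]1[C@H:1](F)[CH:9]=[CH:4][CH2:7][CH2:3]1`

Read from left to right, both reactions drawn here are of one class: each is a Diels-Alder reaction.

Same in both the methyl member and the fluoro member: the alkene partner, an acrylate ester whose ester oxygen carries a cyanomethyl group. Its double bond joins C3 and C5. C3 is a bare methylene end, and C5 carries the ester group. Also the same: the diene skeleton, four carbons in the chain C1, C9, C4, C7, with double bonds between C1 and C9 and between C4 and C7. C7 is a methylene end.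

Two new bonds close between the partners: C7-C3 forms, and C1-C5 forms. No bond breaks outright in either member. C9-C1 drops to a single bond. C7-C4 drops to a single bond. C3-C5 drops to a single bond. C4-C9 rises to a double bond.

The one change is the group on C1: a methyl group in the methyl member, a fluorine atom in the fluoro member. That group sits directly on a reacting atom, one end of the new bond C1-C5.

Each product is a cyclohexene, a six-membered ring of C1, C9, C4, C7, C3 and C5, with its double bond at C4-C9. The group on C1 and the ester group on C5 stand on neighbouring ring carbons.

The kind of energy and the level stay the same throughout: electronic energy, at B3LYP-D3(BJ)/def2-SVP; for either member a barrier is the height above the separated molecules; each structure is the one optimised in the gas phase, and the solvent model is laid on it by a single point; which barrier is the lower is said only for gaps over 1.0 kcal/mol.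

The methyl member comes to a barrier of 5.3 kcal/mol in the gas phase, the fluoro member to one of 6.4 kcal/mol; the methyl member's is the lower by 1.1 kcal/mol.

For the methyl member the barrier in a conductor-like polarizable continuum model of acetonitrile is 6.3 kcal/mol, for the fluoro member it is 6.8 kcal/mol; at 0.5 kcal/mol apart the two are too close to call.

The barriers move by +1.0 kcal/mol for the methyl member and by +0.4 kcal/mol for the fluoro member between the gas phase and the conductor-like model of acetonitrile; the gap between the two, counted as the fluoro member's barrier less the methyl member's, changes from +1.1 kcal/mol to +0.5 kcal/mol, by 0.6 kcal/mol.

Over 3,459 counted pairs, made of 3,704 reactions of this class, by size, the median move is 0.8 kcal/mol for a barrier and 0.4 kcal/mol for a gap, and eight gaps of ten move by 1.0 kcal/mol or less; of the 2,014 pairs whose gap is called in the gas phase, the order is kept in the conductor-like model of acetonitrile by 1,714, turned round by 3 and too close to call for 297; this pair is among those counted.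

Where a further pair of the class comes in, the gap in the conductor-like model of acetonitrile is estimated as the gap in the gas phase, plus or minus 1.0 kcal/mol in eight cases of ten; the barriers themselves move at least twice as far: 0.8 kcal/mol in the median against 0.4 kcal/mol; the 1.0 kcal/mol comes from the spread of the gaps' moves and holds nothing of the error of the continuum model.

Worked on this pair: a move of 0.6 kcal/mol, within the 1.0 kcal/mol that eight of ten keep; the pair's order, called in the gas phase, comes too close to call in the conductor-like model of acetonitrile.

How often such an estimate holds was counted on some computed cases of the class; for further cases it may hold less often.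

Outside that comparison, on the same geometries, the more reliable ωB97M-V/def2-TZVP gives gas-phase barriers of 13.1 kcal/mol for the methyl member and 14.2 kcal/mol for the fluoro member.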